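How far along its path does the saddle point of this imidate-to-amide step lie, and does the step go with the others of its class?

Let us start with the groups that the drawing puts on and next to the reacting atoms in `Fc1ccc([C@@H:4]([CH:5]=[CH2:8])[O:7][C:6](C(Cl)(Cl)Cl)=[NH:9])cc1>>Fc1ccc(/[CH:4]=[CH:5]\[CH2:8][NH:9][C:6](C(Cl)(Cl)Cl)=[O:7])cc1`. C4 carries a hydrogen and a benzene ring, and that ring has a fluorine atom para to C4. C4 is a stereocentre as drawn, and it is also bonded to O7 and to C5. C5 and C8 are the two carbons of a vinyl group, and C8 is its methylene end. On the other side of O7 stands C6, which bears a trichloromethyl group and is double-bonded to N9. N9 carries one hydrogen.

As drawn, from left to right, this step is a [3,3]-sigmatropic rearrangement of an allylic imidate to an amide (the Overman type).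

Now read the reacting atoms as a chain, in the order N9, C6, O7, C4, C5, C8. The two ends of that chain join, and N9-C8 forms as a new bond. In the middle of the chain, O7-C4 breaks. That makes one bond formed and one broken, and the drawn bonds between them shift. C6-O7 rises to a double bond, and N9-C6 drops to a single bond, which turns the imidate into the amide. On the carbon side, C4-C5 rises to a double bond, and C5-C8 drops to a single bond, so the vinyl group of the reactant is gone. At the saddle point, the six reacting atoms form a ring, and they lie roughly as in the chair form of cyclohexane, not as in its boat form.

Now look at the product as drawn. C8 is a methylene group between C5 and N9. N9 still carries one hydrogen, and C6 is now a carbonyl carbon that keeps its trichloromethyl group. C4, the stereocentre of the reactant, is now a doubly bonded carbon that keeps the benzene ring with its fluorine atom. The new C4-C5 double bond is drawn cis, with the benzene ring and C8 on the same side.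

A bond's progress is the share made of its change in Wiberg bond order from end to end of the path; the energies, electronic, in the gas phase, at B3LYP-D3(BJ)/def2-SVP, count from the minimum at the reactant end of the path. 26.2 kcal/mol up to the saddle point, -22.7 kcal/mol from end to end of the path. The saddle point in numbers: N9-C8 2.34 Å (bond order 0.22) and O7-C4 2.03 Å (bond order 0.33). 42%: so far, on the mean, the two forming and breaking bonds have come at the saddle point; over 221 steps of the class, computed alike, the median is 44%, and the middle eight tenths run from 41% to 47%: this step lies at the lower edge of that span, within a point of its end. Up to a reaction energy of -20.4 kcal/mol, their median, these steps make up the more downhill half, with saddle points at a median of 43%; the other half at 46%: 3 points apart, the more downhill half the less far along, but step by step the tie is weak (a correlation of +0.46 between reaction energy and progress; under +0.50): in this class the two halves do not part clearly; this step is of the more downhill half. Three classes computed alike, in the order of their median reaction energies, each with that median and with the median of how far the bonds have come at its saddle points: an oxidation of a sulfoxide to a sulfone by a peracid, 47 steps: -64.1 kcal/mol, 24%; this step's class, 221 steps: -20.4 kcal/mol, 44%; an electrocyclic ring opening of a cyclobutenone to a vinylketene, 709 steps: -1.0 kcal/mol, 59%. Of every 100 steps of this step's class 0 have the bond in N9-C8's place further along at the saddle point, 94 the one in O7-C4's place, and in 6 the two are level or no call can be made; in this step O7-C4 is the further along. In this step's class the bonds have come within 3 points of the class's median in eight of ten or more of the steps: so much to allow for on a next step of the class. With the geometries unchanged, a better level, ωB97M-V/def2-TZVP, gives this step a barrier of 34.1 kcal/mol and a reaction energy of -18.4 kcal/mol. At ωB97M-V/def2-TZVP the median reaction energy for this step's class would be about -17 kcal/mol in place of -20.4 kcal/mol. At ωB97M-V/def2-TZVP the median reaction energy for the oxidation of a sulfoxide to a sulfone by a peracid would be about -78 kcal/mol in place of -64.1 kcal/mol.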